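A: Look at the ring of `CO[C:9]1=[C:5]([Si](C)(C)C)[CH2:3][C:6](=O)[O:8][CH2:4]1`. It has six members: C3, C5, C9, C4, O8 and C6. A methoxy group sits on C9 and a trimethylsilyl group on C5, and these two carbons share the ring's double bond. C4 is a methylene next to C9, tied to the ring oxygen O8. C3 is a methylene next to C5, tied to the carbonyl carbon C6.

B: And the whole step?

A: The full scheme is `CO[C:9]1=[C:5]([Si](C)(C)C)[CH2:3][C:6](=O)[O:8][CH2:4]1>>CO[C:9]([C:5]([Si](C)(C)C)=[CH2:3])=[CH2:4].O=[C:6]=[O:8]`.

B: As drawn, from left to right, this step is a retro-hetero-Diels-Alder loss of carbon dioxide from a 3,6-dihydro-2-pyranone to a diene.

A: C3-C6 and C4-O8 break. C3-C5, C4-C9 and C6-O8 each rise to a double bond, and C5-C9 drops to a single bond.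

B: What would one expect from those structures alone for the sequence?

A: The forecaster reasoned that O8 would pull electrons toward the developing carboxylate as C4-O8 stretches. It reasoned that C4 would then carry partial positive character, which the methoxy oxygen on C9 should stabilise, but it was probably mistaken about that oxygen, which sits on the middle carbon of the allyl unit and cannot take up the charge by resonance. So, on its reasoning, C4-O8 should lengthen first. The silyl group on C5 was thought to do little for C3-C6, so that bond should lag.

B: And the shape of the path?

A: The forecaster thought the extrusion pericyclic, so it should run in one stage through one transition state.

B: The height and the place of the top?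

A: The forecaster argued that both sigma bonds must be disrupted before the strong double bonds of carbon dioxide pay back, and, on its doubtful earlier premise, that the methoxy group would ease the climb. The forecaster reasoned that the transition state should lie near the middle of the path, since the step would run downhill and bond breaking there would be considerable but incomplete.

B: Then follow the path from the reactant end. What conventions apply?

A: Energies are given in electronic energy at B3LYP-D3(BJ)/def2-SVP in the gas phase, unless something else is named, and a barrier is counted from the minimum at the reactant end of the path. The bond orders are of Wiberg's kind, in the IAO basis.

B: Where do C4-O8 and C3-C6 stand at the opening point?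

A: 3% into the stretch of the path in which the bonds change, the electronic energy at B3LYP-D3(BJ)/def2-SVP in the gas phase stands at 15.6 kcal/mol above the minimum at the reactant end of the path; C3-C6 is 1.52 Å long (bond order 0.95), C4-O8 is 1.62 Å long (0.84).

B: How high is the top of the path?

A: The calculation gives a barrier of 38.3 kcal/mol in electronic energy above the minimum at the reactant end of the path at B3LYP-D3(BJ)/def2-SVP in the gas phase. Beside it stands a barrier of 45.1 kcal/mol in electronic energy above the minimum at the reactant end of the path at ωB97M-V/def2-TZVP//B3LYP-D3(BJ)/def2-SVP in the gas phase. The blind forecast of 35.0 kcal/mol for the barrier in electronic energy above the minimum at the reactant end of the path at B3LYP-D3(BJ)/def2-SVP in the gas phase lies 3.3 kcal/mol under the calculated value.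

B: Where does the transition state lie?

A: The transition state comes at 48% of the stretch of the path in which the bonds change. On its place, the blind forecast that the transition state would be central holds: judged by how far the bond changes have come, the transition state is central.

B: Do the bonds change together or one after the other?

A: The forecast that C4-O8 would change before C3-C6 along the path holds: along the path C4-O8 changes before C3-C6. In the calculation, C4-O8 is half changed at 37% of the stretch of the path in which the bonds change, and C3-C6 is half changed at 61% of that stretch.

B: And the shape of the whole path?

A: The blind forecast that the path would run in one stage holds: along the path the bonds change in one stage.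

B: What do C3-C6 and C4-O8 look like at the last point we have?

A: 98% into the stretch of the path in which the bonds change, the electronic energy at B3LYP-D3(BJ)/def2-SVP in the gas phase stands at 13.1 kcal/mol above the minimum at the reactant end of the path; C3-C6 is 2.32 Å long (bond order 0.09), C4-O8 is 2.52 Å long (0.02). The point at 98% of that stretch is not the path's end: its energy stands 18.9 kcal/mol above the minimum at the product end of the path. The step comes out with a -5.8 kcal/mol reaction energy in electronic energy between the minima at the two ends of the path at B3LYP-D3(BJ)/def2-SVP in the gas phase.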